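`[F:6][C:8][F:5].CCCC(C)(C)[C:4]#[CH:1]`

The bonds to be made are C8-C1 and C8-C4 in `[F:6][C:8][F:5].CCCC(C)(C)[C:4]#[CH:1]>>CCCC(C)(C)[C:4]1=[CH:1][C@:8]1([F:6])[F:5]`, and no bond is drawn as breaking. As drawn, from left to right, this step is an addition of a singlet carbene to an alkyne (a cyclopropene forms). C8 carries the two fluorine atoms F5 and F6 and no other substituent, and it is the carbene carbon on the left of the arrow. C1 is the terminal alkyne carbon with its hydrogen, and C4 bears the branched alkyl group, a quaternary carbon with two methyl groups and a propyl chain. C8 bonds to both C1 and C4, so a three-membered ring closes. C1-C4 is a triple bond on the left and a double bond inside that ring on the right.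

The saddle point of this step and the minima on both sides were optimised at B3LYP-D3(BJ)/def2-SVP, and each further level is a single point on those structures. How high is the barrier at the level of the optimisation? What does each further level make of that same saddle point, and what reaction energy does it give? How far does each barrier stand from the first? Here the level is B3LYP-D3(BJ)/def2-SVP in the gas phase, energies are told in electronic energy and a barrier is measured from the separated molecules, save where something else is named. The calculation finds a barrier that comes to 4.1 kcal/mol in electronic energy above the separated molecules at B3LYP-D3(BJ)/def2-SVP in the gas phase.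

The single points come next, level by level. The first of them gives a barrier that comes to 6.0 kcal/mol in electronic energy above the separated molecules at M06-2X/6-31G(d)//B3LYP-D3(BJ)/def2-SVP in the gas phase. The second yields a barrier that comes to 5.0 kcal/mol in electronic energy above the separated molecules at PBE0-D3(BJ)/def2-TZVP//B3LYP-D3(BJ)/def2-SVP in the gas phase. The computed result of the third is a barrier that comes to 11.0 kcal/mol in electronic energy above the separated molecules at ωB97M-V/def2-TZVP//B3LYP-D3(BJ)/def2-SVP in the gas phase. The fourth closes the series with a barrier that comes to 9.1 kcal/mol in electronic energy above the separated molecules at ωB97X-D/6-311+G(d,p)//B3LYP-D3(BJ)/def2-SVP in the gas phase.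

Now the reaction energies. The level of the optimisation yields a reaction energy that comes to -58.6 kcal/mol in electronic energy between the separate, relaxed molecules of the two sides at B3LYP-D3(BJ)/def2-SVP in the gas phase. In the same order as before, the single points open with a reaction energy that comes to -59.0 kcal/mol in electronic energy between the separate, relaxed molecules of the two sides at M06-2X/6-31G(d)//B3LYP-D3(BJ)/def2-SVP in the gas phase. Next comes a reaction energy that comes to -60.9 kcal/mol in electronic energy between the separate, relaxed molecules of the two sides at PBE0-D3(BJ)/def2-TZVP//B3LYP-D3(BJ)/def2-SVP in the gas phase. The third single point returns a reaction energy that comes to -51.4 kcal/mol in electronic energy between the separate, relaxed molecules of the two sides at ωB97M-V/def2-TZVP//B3LYP-D3(BJ)/def2-SVP in the gas phase. The fourth gives a reaction energy that comes to -55.7 kcal/mol in electronic energy between the separate, relaxed molecules of the two sides at ωB97X-D/6-311+G(d,p)//B3LYP-D3(BJ)/def2-SVP in the gas phase.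

Each barrier can now be set against the one from the level of the optimisation, in the same order of levels. From B3LYP-D3(BJ)/def2-SVP to M06-2X/6-31G(d)//B3LYP-D3(BJ)/def2-SVP the barrier, counted from the separated molecules, rises by 1.9 kcal/mol; both barriers are in electronic energy in the gas phase. For the second single point, from B3LYP-D3(BJ)/def2-SVP to PBE0-D3(BJ)/def2-TZVP//B3LYP-D3(BJ)/def2-SVP the barrier, counted from the separated molecules, moves by 0.9 kcal/mol: the two values count as about the same; both barriers are in electronic energy in the gas phase. For the third, from B3LYP-D3(BJ)/def2-SVP to ωB97M-V/def2-TZVP//B3LYP-D3(BJ)/def2-SVP the barrier, counted from the separated molecules, rises by 6.9 kcal/mol; both barriers are in electronic energy in the gas phase. For the fourth, from B3LYP-D3(BJ)/def2-SVP to ωB97X-D/6-311+G(d,p)//B3LYP-D3(BJ)/def2-SVP the barrier, counted from the separated molecules, rises by 5.0 kcal/mol; both barriers are in electronic energy in the gas phase.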